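In `C[CH:1]=[C:2]=O.FC(F)C[CH:6]=[O:8]>>C[C@@H:1]1[C:2](=O)[O:8][C@H:6]1CC(F)F`, a methyl group stands on C1 of the ketene, and a methylene group bearing a difluoromethyl end stands on C6 of the aldehyde. The step drawn here, read from left to right, is a [2+2] cycloaddition of a ketene with a carbonyl compound to a beta-lactone.

The ketene `C[CH:1]=[C:2]=O` has three atoms in a row joined by two double bonds: C1, C2 and a terminal oxygen. C1 carries the methyl group and one hydrogen, while C2 has no substituent beyond C1 and that oxygen. The aldehyde `[O:8]=[CH:6]CC(F)F` has its carbonyl group at one end of a three-carbon chain: C6 is double-bonded to O8 and carries one hydrogen and the methylene group. Both fluorines stand on the carbon at the other end of the chain, two bonds away from C6, and that carbon also carries one hydrogen. Neither C6 nor O8 bears fluorine.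

Each molecule brings one double bond to the step: C1-C2 from the ketene and C6-O8 from the aldehyde. The terminal oxygen on C2 is drawn with a double bond on both sides of the arrow. Two bonds form: C1-C6 joins the methyl-bearing carbon of the ketene to the carbonyl carbon of the aldehyde, and C2-O8 joins the central carbon of the ketene to the carbonyl oxygen. C1-C2 drops to a single bond, and C6-O8 drops to a single bond.

The product `C[C@@H:1]1[C:2](=O)[O:8][C@H:6]1CC(F)F` holds a new four-membered ring, running C1, C2, O8, C6. C1 and C6 are drawn as stereocentres, each bearing one hydrogen and its original carbon substituent, and C2 is a carbonyl carbon bonded to the ring oxygen O8.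

Both barriers count from the separated molecules, at B3LYP-D3(BJ)/def2-SVP in the gas phase, with geometries and harmonic frequencies of that level; in this class two molecules meet at the saddle point. Zero-point energy is what a molecule's vibrations keep at absolute zero; a barrier takes in its change from starting point to saddle point. In electronic energy 17.2 kcal/mol, with zero-point energy 19.0 kcal/mol: this reaction's correction comes to +1.8 kcal/mol. Four in five of 380 counted reactions of the class show a correction from +1.2 kcal/mol to +1.9 kcal/mol, median +1.6 kcal/mol. A margin of 0.4 kcal/mol around the electronic barrier plus 1.6 kcal/mol took in at least four in five of these reactions: keep it for a further reaction. 17.2 kcal/mol plus 1.6 kcal/mol makes 18.8 kcal/mol; computed: 19.0 kcal/mol; the gap, 0.2 kcal/mol, lies inside the margin.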